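Notes to self on this step. What sits on the reacting atoms, as drawn: `[F:3][C:5][F:7].CCOC(C)(C)[C:1]#[CH:8]>>CCOC(C)(C)[C:1]1=[CH:8][C@:5]1([F:3])[F:7]`. Carbon C5 of `[F:3][C:5][F:7]` carries F3 and F7 and has no other partner. In `[CH:8]#[C:1]C(C)(C)OCC` the triple bond runs between C1 and C8. C8 is the terminal carbon and bears one hydrogen. C1 bears a carbon with no hydrogen on it: the four bonds of that neighbour go to C1, to two methyl carbons and to the oxygen of an ethoxy group. That oxygen stands two bonds away from C1. As drawn, from left to right, this step is an addition of a singlet carbene to an alkyne (a cyclopropene forms).

Two bonds form, C5-C8 and C5-C1, and both start from the one carbene carbon. C8-C1 drops from a triple to a double bond. The product `CCOC(C)(C)[C:1]1=[CH:8][C:5]1([F:3])[F:7]` has a three-membered ring made of C1, C8 and C5. In that ring C1 and C8 are the pair joined by the double bond, and C5 is joined to each of them by a single bond.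

The zero of every barrier is the separated molecules; nothing was optimised in a solvent model: the gas-phase geometries are kept, and the energy in such a model is computed on them as they are; the level is B3LYP-D3(BJ)/def2-SVP throughout, and the kind of energy is electronic. This step's barrier stands at 6.2 kcal/mol in a conductor-like polarizable continuum model of acetonitrile and at 4.1 kcal/mol in the SMD (solvation model based on density) continuum model of acetonitrile; that makes a shift of -2.1 kcal/mol. In the class as counted, 95 steps, the shift of the barrier has -1.9 kcal/mol as its median and -2.2 kcal/mol to -1.3 kcal/mol as the span of eight in ten; this step is one of the counted; it lies within that span. Should a further step of the class come up, its barrier in the conductor-like model of acetonitrile less 1.9 kcal/mol stands for the one in the SMD model of acetonitrile, plus or minus 0.6 kcal/mol (so far does the span reach from its median); that margin is on the change of model alone. Worked through for this step, 6.2 kcal/mol less 1.9 kcal/mol equals 4.3 kcal/mol; the calculation in the SMD model of acetonitrile gives 4.1 kcal/mol; the two lie 0.2 kcal/mol apart, inside the margin; the barrier in the conductor-like model of acetonitrile, left as it is, lies 2.1 kcal/mol from the value computed in the SMD model of acetonitrile. On the same geometries the more reliable ωB97M-V/def2-TZVP puts this step's gas-phase barrier 7.0 kcal/mol higher than B3LYP-D3(BJ)/def2-SVP does.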